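Start with what you can read off the drawing: `C=C[C:4]#[N+:6][O-:9].C1CC[C:7](=[O:3])C1>>C=C[C:4]1=[N:6][O:9][C:7]2(CCCC2)[O:3]1`. What sits on the reacting atoms? On the left, C4 carries the vinyl group and is triply bonded to N6. N6 bears the positive formal charge and O9, bonded to it, the negative one. In the other partner, C7 is the carbonyl carbon of cyclopentanone, with a methylene group on each side inside the five-membered ring, and O3 is its oxygen. Which bonds change? The drawing names C4-O3 and O9-C7 as new bonds. O3-C7 drops to a single bond, and C4-N6 is drawn triple on the left and double on the right. The product has a new five-membered ring made of C4, N6, O9, C7 and O3, and the vinyl group stays on C4.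

The step drawn here, read from left to right, is a 1,3-dipolar cycloaddition of a nitrile oxide to a carbonyl group.

Now ask yourself two things. How high is the barrier of this step? And when you quote that height, what are you counting from? We need a convention here: unless something else is named, an energy here is an electronic energy at ωB97M-V/def2-TZVP on geometries from B3LYP-D3(BJ)/def2-SVP in the gas phase and a barrier is counted from the separated molecules. For this saddle point, the calculation arrives at a barrier that comes to 12.1 kcal/mol in electronic energy above the separated molecules at ωB97M-V/def2-TZVP//B3LYP-D3(BJ)/def2-SVP in the gas phase.

Next, the starting point. The two partners can also sit in a complex, and that minimum is a zero of its own. From the complex you get a barrier that comes to 19.7 kcal/mol in electronic energy above the complex of the two partners at ωB97M-V/def2-TZVP//B3LYP-D3(BJ)/def2-SVP in the gas phase. How far apart do the two zeros lie? Counted from the complex of the two partners the barrier in electronic energy at B3LYP-D3(BJ)/def2-SVP in the gas phase is 10.2 kcal/mol higher than counted from the separated molecules. One caution: in a basis of this size each partner borrows the other's basis functions once the two are close, which lowers the complex and the transition state by a few kcal/mol against the separated molecules (basis-set superposition).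

Now turn to a different question. Keep the structures as they are and change only the method: what happens to the number? With the saddle point and the minima on both sides kept as optimised at B3LYP-D3(BJ)/def2-SVP, the barrier in electronic energy above the separated molecules in the gas phase comes to 9.4 kcal/mol at B3LYP-D3(BJ)/def2-SVP, 10.2 kcal/mol at PBE0-D3(BJ)/def2-SVP, 16.6 kcal/mol at ωB97X-D/def2-TZVP and 12.1 kcal/mol at ωB97M-V/def2-TZVP. Take each of two levels in turn against the one that made the geometries. For the first, going from B3LYP-D3(BJ)/def2-SVP to PBE0-D3(BJ)/def2-SVP//B3LYP-D3(BJ)/def2-SVP, in electronic energy in the gas phase, moves the barrier, counted from the separated molecules, by 0.8 kcal/mol: the two values count as about the same. For the second, going from B3LYP-D3(BJ)/def2-SVP to ωB97X-D/def2-TZVP//B3LYP-D3(BJ)/def2-SVP, in electronic energy in the gas phase, raises the barrier, counted from the separated molecules, by 7.2 kcal/mol.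

Where does the step lead, then? The step shows a -21.8 kcal/mol reaction energy in electronic energy between the minima at the two ends of the path at B3LYP-D3(BJ)/def2-SVP in the gas phase. The same step has a -31.7 kcal/mol reaction energy in electronic energy between the minima at the two ends of the path at ωB97M-V/def2-TZVP//B3LYP-D3(BJ)/def2-SVP in the gas phase.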